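`[CH3:5][OH:8].CC(=O)OC[C:2](C1CC1)=[O:9]`

The ketone carbon C2 carries a cyclopropyl ring on one side and, on the other, a methylene group whose oxygen belongs to an acetate ester; O9 is the carbonyl oxygen on C2. The partner is methanol, in which C5 holds H5 and O8 holds H8. The reaction as drawn is `[CH3:5][OH:8].CC(=O)OC[C:2](C1CC1)=[O:9]>>[CH2:5]=[O:8].CC(=O)OC[C@@H:2](C1CC1)[OH:9]`. As drawn, from left to right, this step is an uncatalysed transfer of two hydrogens from an alcohol to a carbonyl group. H5-C5 and O8-H8 break, while H5-C2 and H8-O9 form. In the drawing C5-O8 rises to a double bond and C2-O9 drops to a single bond.

The forecaster reasoned that both hydrogens would move through a single saddle point, with no discrete intermediate between the two transfers. It argued that no acid, base or metal would be there to polarize either partner. The forecaster concluded that the pair would have to build its charge separation alone, and that the step should be costly. The acetate side of the ketone was thought to pull electron density from the carbonyl. The cyclopropyl ring was thought to resist the loss of its conjugation with the carbonyl. Formaldehyde was thought to be a poor resting point compared with the ketone consumed. The forecaster inferred that the step should run uphill, and that its transition state should sit toward the product side. The forecaster judged O8-H8 to be the more polar and more easily loosened bond. It reasoned that negative charge developing on O8 would make H5 willing to leave, and that O8-H8 should therefore change before H5-C5.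

Following the path needs its conventions. The level is B3LYP-D3(BJ)/def2-SVP in the gas phase, the energies are given in electronic energy and a barrier is counted from the complex of the two partners, unless something else is named. Charges are IAO charges and bond orders are Wiberg bond orders in the IAO basis.

Where does the transition state lie? 49% of the stretch of the path in which the bonds change lies before the transition state. The blind forecast that the transition state would be late does not hold: the four forming and breaking bonds have made 52% of their change in bond order at the transition state, on average: by that measure (under 40% early, over 60% late) it is central; where it lies on the way, in per cent of the stretch, is another measure. The atoms to look at there are H5 and H8. 49% into the stretch of the path in which the bonds change, the electronic energy at B3LYP-D3(BJ)/def2-SVP in the gas phase stands at 34.6 kcal/mol above the complex of the two partners; H5-C2 is 1.34 Å long (bond order 0.46), H8-O9 is 1.17 Å long (0.46), H5-C5 is 1.34 Å long (0.47), O8-H8 is 1.21 Å long (0.41). At the transition state, H5-C5 and H5-C2 are about equally far along. Around H8, H8-O9 and O8-H8 are about equally far along at the transition state.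

The climb comes out as a barrier of 39.3 kcal/mol at ωB97M-V/def2-TZVP//B3LYP-D3(BJ)/def2-SVP in the gas phase, in electronic energy, above the complex of the two partners. For the path itself the calculation gives a barrier of 34.6 kcal/mol at B3LYP-D3(BJ)/def2-SVP in the gas phase, in electronic energy, above the complex of the two partners. The blind forecast of 42.0 kcal/mol for the barrier in electronic energy above the complex of the two partners at B3LYP-D3(BJ)/def2-SVP in the gas phase proved 7.4 kcal/mol too high.

Do the bonds change together or one after the other? Along the path H8-O9 and H5-C2 change together. On the sequence of the two breaking bonds, the blind forecast that O8-H8 would change before H5-C5 along the path stays open: the calculation does not settle it. For the shape of the path, the forecast that the path would run in one stage holds: the path has a single stage.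

Beyond the transition state, H5 and H8 are the atoms to look at once more. 96% into the stretch of the path in which the bonds change, the electronic energy at B3LYP-D3(BJ)/def2-SVP in the gas phase stands at 20.2 kcal/mol above the complex of the two partners; H5-C2 is 1.11 Å long (bond order 0.85), H8-O9 is 0.98 Å long (0.77), H5-C5 is 1.79 Å long (0.08), O8-H8 is 1.68 Å long (0.10). The point at 96% of that stretch is not the path's end: its energy stands 10.6 kcal/mol above the minimum at the product end of the path. Overall, the calculation gives a 9.6 kcal/mol reaction energy at B3LYP-D3(BJ)/def2-SVP in the gas phase, in electronic energy, between the minima at the two ends of the path.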